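Handed `CO[c:6]1o[cH:9][cH:7][cH:4]1.Clc1cccc(C[CH:3]=[O:8])c1>>CO[C@:6]12O[C@H:9]([CH:7]=[CH:4]1)[O:8][C@H:3]2Cc1cccc(Cl)c1`, the forecaster thought at once of what the five-membered ring would have to give up. The step drawn here, read from left to right, is a hetero-Diels-Alder reaction of a diene with a heterodienophile. Partner A is `CO[c:6]1[cH:4][cH:7][cH:9]o1`, which bears C4, C6, C7 and C9, and partner B is `[O:8]=[CH:3]Cc1cccc(Cl)c1`, which bears C3 and O8.

Before any estimate, what can be read off the drawing? In partner A the ring runs from C6 through the ring oxygen to C9, then on through C7 and C4 back to C6, and a methoxy group stands on C6. In partner B, C3 and O8 make up the carbonyl group, and C3 also bears a methylene group joined to a chlorinated benzene ring. Two new bonds join the partners: C6-C3 forms and C9-O8 forms. C3-O8 drops to a single bond, C6-C4 and C7-C9 drop to single bonds, and C4-C7 rises to a double bond.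

The forecaster reasoned that the ring would lose its stabilisation on the way to the bicyclic product, and that this loss would go into the barrier. It reasoned that an unactivated aldehyde and an uncatalysed ring of this kind would be an uphill pairing. The height of the climb was thought to rest on that pairing.

For the geometry, the forecaster argued that C3 would be the electrophilic end of the carbonyl group. It expected C6-C3 to be considerably more advanced than C9-O8, since bonding at C6 would place the developing negative charge on O8. The forecaster pictured the positive charge left behind as spread over C9 and the ring oxygen. A length was guessed for each forming bond, and C9-O8 was expected to be the longer and more open of the two. The transition state as a whole was expected to be central.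

What has to be known before any of this can be weighed? Three things: how long the forming bonds are at the saddle point, where that point stands on the path, and how high the climb is. And is there a single saddle point to ask about at all? The optimised structure has a single imaginary frequency of 498i cm-1, and the path has a single stage.

How long is the carbon-carbon contact there? The saddle point shows C6-C3 at 1.88 Å at the transition state. The forecast of 2.02 Å for C6-C3 was 0.14 Å too long, which counts as a hit. And the carbon-oxygen contact? The same structure has C9-O8 at 2.05 Å. The forecast of 2.55 Å for C9-O8 was 0.50 Å too long. What scale do these lengths have? For comparison, there are C6-C3 at 1.57 Å at the product end of the path and C9-O8 at 1.45 Å.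

Lengths alone leave open how much bonding exists at that point, and for that a measure of bonding is needed. Here the charges are IAO charges and the bond orders are of Wiberg's kind, in the IAO basis, at B3LYP-D3(BJ)/def2-SVP. The forming bonds come to a C6-C3 bond order of 0.56 at the transition state and a C9-O8 bond order of 0.34. What of the bonds already drawn in the ring? They stand at a C4-C7 bond order of 1.61, a C6-C4 bond order of 1.15 and a C7-C9 bond order of 1.25. The carbonyl group has a C3-O8 bond order of 1.36. Set against each bond's whole change, C6-C3 has made 61% of its change in bond order, and C9-O8 has made 37% of its change in bond order. The two forming bonds have made 49% of their change in bond order on average. The blind forecast that the transition state would be central holds: this is a central transition state.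

Which frontier orbitals face each other across the narrower gap? Partner A brings the HOMO of partner A at -5.5 eV at B3LYP-D3(BJ)/def2-SVP and the LUMO of partner A at 0.7 eV at B3LYP-D3(BJ)/def2-SVP. Partner B brings the HOMO of partner B at -6.7 eV at B3LYP-D3(BJ)/def2-SVP and the LUMO of partner B at -0.9 eV at B3LYP-D3(BJ)/def2-SVP. Here the gap from the HOMO of partner B to the LUMO of partner A at B3LYP-D3(BJ)/def2-SVP, 7.4 eV, is larger than the gap from the HOMO of partner A to the LUMO of partner B at B3LYP-D3(BJ)/def2-SVP, 4.6 eV.

That leaves the height, and a height needs a convention: unless the sentence names something else, read every energy as enthalpy at ωB97M-V/def2-TZVP on geometries from B3LYP-D3(BJ)/def2-SVP in the gas phase and every barrier as measured from the separated molecules. What does the climb consist of? The 31.0 kcal/mol of electronic energy to distort partner A, the 19.3 kcal/mol of electronic energy to distort partner B and the electronic interaction energy of -30.7 kcal/mol between them add up to the barrier of 19.6 kcal/mol in electronic energy above the separated molecules at B3LYP-D3(BJ)/def2-SVP in the gas phase. What separates the two sides of the reaction? The calculation has a reaction energy of -0.9 kcal/mol in enthalpy between the separate, relaxed molecules of the two sides at ωB97M-V/def2-TZVP//B3LYP-D3(BJ)/def2-SVP in the gas phase. How much does the height of the climb depend on the functional? The barrier in enthalpy above the separated molecules in the gas phase, always with the saddle point and the minima on both sides as optimised at B3LYP-D3(BJ)/def2-SVP, comes to 20.2 kcal/mol at B3LYP-D3(BJ)/def2-SVP, 23.1 kcal/mol at M06-2X/6-311+G(d,p), 24.9 kcal/mol at ωB97X-D/6-311+G(d,p), 27.6 kcal/mol at ωB97X-D/def2-TZVP and 23.8 kcal/mol at ωB97M-V/def2-TZVP. The blind forecast of 27.0 kcal/mol for the barrier in enthalpy above the separated molecules at ωB97M-V/def2-TZVP//B3LYP-D3(BJ)/def2-SVP in the gas phase was 3.2 kcal/mol too high.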